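`c1cc(/[CH:1]=[CH:3]\[CH2:7][O:8][C:9]#[N:5])co1>>c1cc([C@@H:1]([N:5]=[C:9]=[O:8])[CH:3]=[CH2:7])co1`

`CC(C)O/[CH:1]=[CH:3]\[CH2:7][O:8][C:9]#[N:5]>>CC(C)O[C@@H:1]([CH:3]=[CH2:7])[N:5]=[C:9]=[O:8]`

Taken from left to right as drawn, the one reaction is a [3,3]-sigmatropic rearrangement of an allylic cyanate or thiocyanate to an isocyanate or isothiocyanate and so is the other.

Both reactions start from the same chain of six atoms, C1, C3, C7, O8, C9 and N5, and the same bonds differ between the two sides in the 3-furyl member and the isopropoxy member. On the left-hand side of each stands an allylic cyanate: C1 and C3 share a double bond, C7 is a methylene carbon carrying O8, and O8 carries the cyano group, with C9 triple-bonded to N5. On the right-hand side stands an isocyanate, with C1 carrying N5 and the chain ending in a vinyl group. The right-hand side has a new bond, N5-C1, and the bond O8-C7 is gone. C3-C1 drops to a single bond, and C7-C3 rises to a double bond. C9-O8 rises to a double bond, and N5-C9, triple on the left, is double on the right. The one group that is changed is the substituent on C1: a 3-furyl group, bonded through a ring carbon, in the 3-furyl member, and an isopropoxy group, bonded through its oxygen, in the isopropoxy member. That group stands directly on C1 on both sides: on the left-hand side as a substituent of the alkene, on the right-hand side on the carbon that carries N5.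

Right-hand side less left-hand side, taken between the reactant and the product, each at its lowest located minimum: that is either member's reaction energy; the structures of reactants and products were optimised once, at B3LYP-D3(BJ)/def2-SVP, and both levels use them; only the level changes; the reaction energies stay electronic and in the gas phase; a difference of 1.0 kcal/mol or less is too close to call; above that, the lower reaction energy is the more negative or less positive one.

The reaction energies at B3LYP-D3(BJ)/def2-SVP are -25.9 kcal/mol (the 3-furyl member) and -25.0 kcal/mol (the isopropoxy member), 0.9 kcal/mol from each other: no lower member is named.

At ωB97M-V/def2-TZVP, -24.6 kcal/mol is computed as the reaction energy of the 3-furyl member, -23.0 kcal/mol as that of the isopropoxy member: the 3-furyl member is lower in reaction energy by 1.6 kcal/mol.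

The difference, the isopropoxy member's reaction energy less the 3-furyl member's, is itself a reaction energy: that of a formal exchange, the isopropoxy member's reaction run forwards and the 3-furyl member's run backwards.

Between B3LYP-D3(BJ)/def2-SVP and ωB97M-V/def2-TZVP the shifts in reaction energy are +1.3 kcal/mol for the 3-furyl member, +2.0 kcal/mol for the isopropoxy member: the difference goes from +0.9 kcal/mol to +1.6 kcal/mol, a change of 0.7 kcal/mol.

In this class, where 206 pairs of 148 reactions are counted, this change of level shifts a reaction energy by 4.2 kcal/mol and the difference within a pair by 0.5 kcal/mol, median sizes; in eight pairs out of ten the difference changes by at most 1.3 kcal/mol; ranking is possible at B3LYP-D3(BJ)/def2-SVP for 152 pairs: at ωB97M-V/def2-TZVP the ranking comes out the same in 146, opposite in none, too close to call in 6; this pair was itself counted.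

Given a further pair from this class, no correction is applied: the difference at B3LYP-D3(BJ)/def2-SVP is taken over at ωB97M-V/def2-TZVP, and eight times out of ten that misses by 1.3 kcal/mol or less; of the 152 ranked pairs the ranking survives in 146; one reaction energy alone shifts by 4.2 kcal/mol in the median, at least double the 0.5 kcal/mol of a difference; the accuracy of either level is not what these counts test.

For this pair the rule is off by 0.7 kcal/mol, a miss within the 1.3 kcal/mol that covers eight pairs in ten; at B3LYP-D3(BJ)/def2-SVP no lower member can be named, while at ωB97M-V/def2-TZVP the 3-furyl member lies lower.

How often such an estimate holds was counted on some computed cases of the class; for further cases it may hold less often.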